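`CS(=O)(=O)n1[cH:6][cH:8][cH:4][cH:3]1.COC(=O)[CH:5]=[O:9]`

You have two bonds to make, C6-C5 and C3-O9, in `CS(=O)(=O)n1[cH:6][cH:8][cH:4][cH:3]1.COC(=O)[CH:5]=[O:9]>>COC(=O)[C@@H:5]1[C@@H:6]2N(S(C)(=O)=O)[C@@H:3]([CH:4]=[CH:8]2)[O:9]1`. Look at the partners in turn. The five-membered ring of `CS(=O)(=O)n1[cH:6][cH:8][cH:4][cH:3]1` carries nitrogen between C3 and C6, and each of these two carbons takes one new bond. The other ends of those bonds are C5 and its oxygen O9 in `COC(=O)[CH:5]=[O:9]`. What about bonds to break? None is marked as breaking outright: C5-O9 drops to a single bond, C6-C8 and C4-C3 drop to single bonds, and C8-C4 rises to a double bond. The product `COC(=O)[C@H:5]1[O:9][C@@H:3]2[CH:4]=[CH:8][C@H:6]1N2S(C)(=O)=O` still has nitrogen between C3 and C6. As drawn, from left to right, this step is a hetero-Diels-Alder reaction of a diene with a heterodienophile. At the transition state the reacting atoms form a ring of six atoms, and the shape is exo.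

How high is the barrier at that saddle point? Which kind of energy do you quote, and from which zero do you count? Let us settle the convention. Unless the sentence names something else, read every energy as electronic energy at ωB97M-V/def2-TZVP on geometries from B3LYP-D3(BJ)/def2-SVP in the gas phase and every barrier as measured from the separated molecules. On that footing, the calculation arrives at a barrier that comes to 20.5 kcal/mol in electronic energy above the separated molecules at ωB97M-V/def2-TZVP//B3LYP-D3(BJ)/def2-SVP in the gas phase.

Now walk through the kinds of energy. Zero-point energy is the vibrational energy that a molecule keeps even at absolute zero. With that term included, the step has a barrier that comes to 22.6 kcal/mol in electronic energy with zero-point energy above the separated molecules at ωB97M-V/def2-TZVP//B3LYP-D3(BJ)/def2-SVP in the gas phase. Enthalpy comes next, with a barrier that comes to 21.5 kcal/mol in enthalpy above the separated molecules at ωB97M-V/def2-TZVP//B3LYP-D3(BJ)/def2-SVP in the gas phase. Take free energy, and you read a barrier that comes to 37.2 kcal/mol in free energy (harmonic, 1 atm) above the separated molecules at ωB97M-V/def2-TZVP//B3LYP-D3(BJ)/def2-SVP in the gas phase. What about the low modes? Their treatment after Grimme gives a barrier that comes to 37.4 kcal/mol in free energy (low modes after Grimme, 1 atm) above the separated molecules at ωB97M-V/def2-TZVP//B3LYP-D3(BJ)/def2-SVP in the gas phase. And the standard state? The computed value for the harmonic case is a barrier that comes to 35.3 kcal/mol in free energy (harmonic, 1 M) above the separated molecules at ωB97M-V/def2-TZVP//B3LYP-D3(BJ)/def2-SVP in the gas phase. Its partner with the Grimme treatment is a barrier that comes to 35.5 kcal/mol in free energy (low modes after Grimme, 1 M) above the separated molecules at ωB97M-V/def2-TZVP//B3LYP-D3(BJ)/def2-SVP in the gas phase.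

So far your zero has been the separated molecules. Where else can you start? You can start from the complex that the two partners form. Then you read a barrier that comes to 27.6 kcal/mol in electronic energy above the complex of the two partners at ωB97M-V/def2-TZVP//B3LYP-D3(BJ)/def2-SVP in the gas phase. Beside it stands a barrier that comes to 31.2 kcal/mol in free energy (harmonic, 1 M) above the complex of the two partners at ωB97M-V/def2-TZVP//B3LYP-D3(BJ)/def2-SVP in the gas phase.

How far apart do the two zeros lie? Counted from the complex of the two partners the barrier in electronic energy at B3LYP-D3(BJ)/def2-SVP in the gas phase is 12.8 kcal/mol higher than counted from the separated molecules. Keep basis-set superposition in mind: with a double-zeta basis, partners that sit close use each other's basis functions, so the complex and the saddle point both come out a few kcal/mol too low relative to the separated molecules.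

Where does the step lead? The path shows an 18.5 kcal/mol reaction energy in electronic energy between the minima at the two ends of the path at B3LYP-D3(BJ)/def2-SVP in the gas phase. The step has an 11.2 kcal/mol reaction energy in electronic energy between the minima at the two ends of the path at ωB97M-V/def2-TZVP//B3LYP-D3(BJ)/def2-SVP in the gas phase.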